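`CO[C:4](=[CH2:7])[CH2:1][O:2][S@:6](=O)C(C)(C)C`

Notes to self on this pair. Both reactions share one frame: a sulfur, S6, with a tert-butyl group and a doubly bound oxygen, tied through O2 to the methylene C1, and C1 sits on C4, which carries the terminal methylene C7. The methoxy reaction as drawn: `CO[C:4](=[CH2:7])[CH2:1][O:2][S@:6](=O)C(C)(C)C>>CO[C:4]([CH2:7][S:6](=O)(C(C)(C)C)=[O:2])=[CH2:1]`. The formyl partner is `[CH2:7]=[C:4](C=O)[CH2:1][O:2][S@@:6](=O)C(C)(C)C`. In both, C7-S6 forms and C1-O2 breaks, while C4-C1 gains double-bond character, C7-C4 drops to a single bond and O2-S6 rises to a double bond. At the transition state the reacting atoms C1, O2, S6, C7 and C4 make a ring of five atoms.

The one difference is the group on C4: methoxy in one reaction, formyl in the other. C4 keeps its neighbours, and it stands right beside C7, which gains sulfur, and C1, which loses oxygen. Open questions: what does swapping the group do to the barrier? How do the carbon-sulfur and carbon-oxygen bonds respond? What happens to the charges on the reacting atoms?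

The setting, unless another is named: electronic energy, ωB97M-V/def2-TZVP//B3LYP-D3(BJ)/def2-SVP, the gas phase, with a barrier measured from the reactant at its lowest located minimum. In the calculation, from the methoxy member to the formyl member the barrier in electronic energy above the reactant at its lowest located minimum at ωB97M-V/def2-TZVP//B3LYP-D3(BJ)/def2-SVP in the gas phase goes down by 4.9 kcal/mol, from 40.2 kcal/mol to 35.3 kcal/mol.

Now the two transition states, one member beside the other. The bond orders are of Wiberg's kind, in the IAO basis and the charges are IAO charges, at B3LYP-D3(BJ)/def2-SVP. Start at C7, where sulfur arrives. How far has C7-S6 come? The share of its change in bond order that C7-S6 has made at the transition state of the formyl member, 41%, is larger than that at the transition state of the methoxy member, 25%. Then C1, on the other side of C4: how far has C1-O2 gone? The share of its change in bond order that C1-O2 has made at the transition state of the methoxy member, 66%, is larger than that at the transition state of the formyl member, 54%. Looking inside a single member, at the transition state of the methoxy member, C1-O2 is further along than C7-S6. Along the path, the transition state is central in both members.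

Where does the step end? The methoxy member comes to a reaction energy of -11.8 kcal/mol in electronic energy between the reactant and the product, each at its lowest located minimum at ωB97M-V/def2-TZVP//B3LYP-D3(BJ)/def2-SVP in the gas phase for the methoxy member. The formyl member comes to a reaction energy of -10.8 kcal/mol in electronic energy between the reactant and the product, each at its lowest located minimum at ωB97M-V/def2-TZVP//B3LYP-D3(BJ)/def2-SVP in the gas phase for the formyl member.

Back to the two barriers: the barrier in electronic energy above the reactant at its lowest located minimum at B3LYP-D3(BJ)/def2-SVP in the gas phase for the formyl member, 35.4 kcal/mol, is lower than that for the methoxy member, 36.8 kcal/mol.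

Charges next, at the sulfur end of the ring: the charge on S6 at the transition state of the formyl member, 1.43 e, is more positive than that at the transition state of the methoxy member, 1.37 e, and the charge on O2 at the transition state of the formyl member, -0.73 e, is more positive than that at the transition state of the methoxy member, -0.77 e. On the carbons beside C4, the charge on C7 at the transition state of the formyl member, -0.24 e, is more positive than that at the transition state of the methoxy member, -0.32 e, and the charge on C1 at the transition state of the methoxy member, -0.15 e, is more negative than that at the transition state of the formyl member, -0.09 e.

Does the charge on C1 go along with the barrier in this pair?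

In this pair the lower barrier in electronic energy above the reactant at its lowest located minimum at ωB97M-V/def2-TZVP//B3LYP-D3(BJ)/def2-SVP in the gas phase goes with the less negative charge on C1 at the transition state.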